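`O=[N+]([O-])c1cccc([C:4](=[CH2:1])/[CH:2]=[CH:3]\[CH3:5])c1`

Student: How far does the barrier of this hydrogen shift depend on the level at which it is evaluated?

Tutor: Let us start with the bonds. H5-C1 forms and H5-C5 breaks. That is the whole of what is made and broken in `O=[N+]([O-])c1cccc([C:4](=[CH2:1])/[CH:2]=[CH:3]\[CH3:5])c1>>O=[N+]([O-])c1cccc(/[C:4]([CH3:1])=[CH:2]/[CH:3]=[CH2:5])c1`. Read the reactant `O=[N+]([O-])c1cccc([C:4](=[CH2:1])/[CH:2]=[CH:3]\[CH3:5])c1` atom by atom. C5 is the methyl carbon that carries H5, and it is bonded to C3. C3 is joined to C2 by a double bond, C2 is joined to C4, and C4 bears both the nitrophenyl ring and the methylene end C1. The hydrogen therefore travels from one end of a chain of five carbons to the other end.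

The chain has to rearrange with it. C5-C3 rises to a double bond, and C2-C4 rises to a double bond. C3-C2 drops to a single bond, and C4-C1 drops to a single bond. In the product `O=[N+]([O-])c1cccc(/[C:4]([CH3:1])=[CH:2]/[CH:3]=[CH2:5])c1` C1 has become a methyl group on C4, and C5 has become a methylene end. The nitro group and its ring stay as they were drawn.

Now to your question. The saddle point and the minima on both sides were optimised at B3LYP-D3(BJ)/def2-SVP, and each of the other levels is a single point on those structures. What does each level give for the climb from the reactant to the saddle point? What does each give for the energy of the reaction? How large is each shift against the geometry's own level? A convention comes before any energy: barriers are counted from the reactant at its lowest located minimum; unless something else is named they are given in electronic energy, in the gas phase, at B3LYP-D3(BJ)/def2-SVP.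

For the climb, keeping the structures of the saddle point and of the minima on both sides as B3LYP-D3(BJ)/def2-SVP gave them, the barrier in electronic energy above the reactant at its lowest located minimum in the gas phase is 32.7 kcal/mol at B3LYP-D3(BJ)/def2-SVP, 33.1 kcal/mol at B3LYP/6-31G(d), 31.9 kcal/mol at B3LYP/def2-SVP, 34.0 kcal/mol at B3LYP-D3(BJ)/def2-TZVP and 36.2 kcal/mol at ωB97X-D/def2-TZVP.

The reaction energies come next. The geometry's own level yields a reaction energy in electronic energy between the separate, relaxed molecules of the two sides at B3LYP-D3(BJ)/def2-SVP in the gas phase that comes to -3.2 kcal/mol. One single point returns a reaction energy in electronic energy between the separate, relaxed molecules of the two sides at B3LYP/6-31G(d)//B3LYP-D3(BJ)/def2-SVP in the gas phase that comes to -4.7 kcal/mol. Another returns a reaction energy in electronic energy between the separate, relaxed molecules of the two sides at B3LYP/def2-SVP//B3LYP-D3(BJ)/def2-SVP in the gas phase that comes to -5.1 kcal/mol. With the triple-zeta basis set we find a reaction energy in electronic energy between the separate, relaxed molecules of the two sides at B3LYP-D3(BJ)/def2-TZVP//B3LYP-D3(BJ)/def2-SVP in the gas phase that comes to -3.2 kcal/mol. The remaining level has a reaction energy in electronic energy between the separate, relaxed molecules of the two sides at ωB97X-D/def2-TZVP//B3LYP-D3(BJ)/def2-SVP in the gas phase that comes to -2.3 kcal/mol.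

Now the shifts of the barrier, in the same order. To begin, in electronic energy in the gas phase, the change from B3LYP-D3(BJ)/def2-SVP to B3LYP/6-31G(d)//B3LYP-D3(BJ)/def2-SVP moves the barrier, counted from the reactant at its lowest located minimum, by 0.4 kcal/mol, which counts as about the same. As for the dispersion term, at B3LYP-D3(BJ)/def2-SVP, in electronic energy, the D3(BJ) dispersion term moves the barrier, counted from the reactant at its lowest located minimum, by 0.9 kcal/mol, which counts as about the same. Next, in electronic energy in the gas phase, the change from B3LYP-D3(BJ)/def2-SVP to B3LYP-D3(BJ)/def2-TZVP//B3LYP-D3(BJ)/def2-SVP raises the barrier, counted from the reactant at its lowest located minimum, by 1.3 kcal/mol. Finally, in electronic energy in the gas phase, the change from B3LYP-D3(BJ)/def2-SVP to ωB97X-D/def2-TZVP//B3LYP-D3(BJ)/def2-SVP raises the barrier, counted from the reactant at its lowest located minimum, by 3.5 kcal/mol.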